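In `O=[c:4]1[o:1][n:3][c:5](-[c:9]2ccc(Cc3ccccc3)o2)[o:2]1` a five-membered ring joins C4, O1, N3, C5 and O2. C4 carries a carbonyl oxygen and lies between O1 and O2, while N3 is bonded to O1 and C5. C5 bears a furan ring through C9, a furan carbon next to the furan oxygen, and the carbon on the other side of that oxygen carries a benzyl group. The reaction as drawn is `O=[c:4]1[o:1][n:3][c:5](-[c:9]2ccc(Cc3ccccc3)o2)[o:2]1>>O=[C:4]=[O:1].c1ccc(Cc2cc[c:9]([N:3]=[C:5]=[O:2])o2)cc1`. As drawn, from left to right, this step is a loss of carbon dioxide from a dioxazolone to an isocyanate (the Lossen type). Comparing the two sides, C9-N3 forms, and C9-C5, N3-O1 and C4-O2 break. C5-O2 rises to a double bond, and O1-C4 rises to a double bond. The furan ring ends up on N3, and C4 departs with O1 and its carbonyl oxygen as `O=C=O`, which leaves the isocyanate `O=C=Nc1ccc(Cc2ccccc2)o1`.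

The saddle point and the minima on both sides were optimised at B3LYP-D3(BJ)/def2-SVP in the gas phase, and every other level is a single point on those geometries. How high does this saddle point lie at each level? How far does each single-point barrier lie from the barrier at the geometry's own level?

For the energies that come next, here the level is B3LYP-D3(BJ)/def2-SVP in the gas phase, energies are told in electronic energy and a barrier is measured from the reactant at its lowest located minimum, save where something else is named. The optimised saddle point gives the step a barrier of 39.7 kcal/mol above the reactant at its lowest located minimum, in electronic energy at B3LYP-D3(BJ)/def2-SVP in the gas phase. Four single-point levels stand beside it. The first of them returns a barrier of 38.5 kcal/mol above the reactant at its lowest located minimum, in electronic energy at B3LYP/6-31G(d)//B3LYP-D3(BJ)/def2-SVP in the gas phase. The second, on the same basis set, brings a barrier of 38.3 kcal/mol above the reactant at its lowest located minimum, in electronic energy at B3LYP-D3(BJ)/6-31G(d)//B3LYP-D3(BJ)/def2-SVP in the gas phase. The third yields a barrier of 35.8 kcal/mol above the reactant at its lowest located minimum, in electronic energy at B3LYP-D3(BJ)/def2-TZVP//B3LYP-D3(BJ)/def2-SVP in the gas phase. The fourth closes the series with a barrier of 43.4 kcal/mol above the reactant at its lowest located minimum, in electronic energy at ωB97M-V/def2-TZVP//B3LYP-D3(BJ)/def2-SVP in the gas phase.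

The two ends of the step come next, with the levels in the same sequence. The geometry's own level yields a reaction energy of -42.2 kcal/mol between the separate, relaxed molecules of the two sides, in electronic energy at B3LYP-D3(BJ)/def2-SVP in the gas phase. The first single point returns a reaction energy of -40.1 kcal/mol between the separate, relaxed molecules of the two sides, in electronic energy at B3LYP/6-31G(d)//B3LYP-D3(BJ)/def2-SVP in the gas phase. The second brings a reaction energy of -36.8 kcal/mol between the separate, relaxed molecules of the two sides, in electronic energy at B3LYP-D3(BJ)/6-31G(d)//B3LYP-D3(BJ)/def2-SVP in the gas phase. The third yields a reaction energy of -45.5 kcal/mol between the separate, relaxed molecules of the two sides, in electronic energy at B3LYP-D3(BJ)/def2-TZVP//B3LYP-D3(BJ)/def2-SVP in the gas phase. The fourth gives a reaction energy of -39.6 kcal/mol between the separate, relaxed molecules of the two sides, in electronic energy at ωB97M-V/def2-TZVP//B3LYP-D3(BJ)/def2-SVP in the gas phase.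

Each barrier can now be placed against the one at the geometry's own level. Beginning with the pair that shares a basis set, set against B3LYP-D3(BJ)/def2-SVP, B3LYP/6-31G(d)//B3LYP-D3(BJ)/def2-SVP lowers the barrier, counted from the reactant at its lowest located minimum, by 1.2 kcal/mol; both barriers are in electronic energy in the gas phase. For the second member of that pair, set against B3LYP-D3(BJ)/def2-SVP, B3LYP-D3(BJ)/6-31G(d)//B3LYP-D3(BJ)/def2-SVP lowers the barrier, counted from the reactant at its lowest located minimum, by 1.4 kcal/mol; both barriers are in electronic energy in the gas phase. Turning to the pair that shares the other basis set, set against B3LYP-D3(BJ)/def2-SVP, B3LYP-D3(BJ)/def2-TZVP//B3LYP-D3(BJ)/def2-SVP lowers the barrier, counted from the reactant at its lowest located minimum, by 3.9 kcal/mol; both barriers are in electronic energy in the gas phase. The series ends with its fourth single point: set against B3LYP-D3(BJ)/def2-SVP, ωB97M-V/def2-TZVP//B3LYP-D3(BJ)/def2-SVP raises the barrier, counted from the reactant at its lowest located minimum, by 3.7 kcal/mol; both barriers are in electronic energy in the gas phase.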